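The ring in which the bonds change holds six atoms, and the reaction as drawn shows them: `FC(F)(F)[C:3]([CH:6]=[CH2:2])=[CH2:8].Clc1ccccc1[CH:4]=[O:5]>>FC(F)(F)[C:3]1=[CH:6][CH2:2][O:5][C@@H:4](c2ccccc2Cl)[CH2:8]1`. From the diene come C8, C3, C6 and C2; from the aldehyde come its carbon C4 and its oxygen O5. The trifluoromethyl group stands on C3, an inner atom of the diene, and the chlorophenyl group stands on C4. Two bonds form: C8-C4 joins one methylene end to the carbonyl carbon, and C2-O5 joins the other methylene end to the carbonyl oxygen. C3-C6 rises to a double bond, while C8-C3, C6-C2 and C4-O5 each drop to a single bond. The product is a six-membered ring that contains one oxygen atom and has its double bond between C3 and C6. As drawn, from left to right, this step is a hetero-Diels-Alder reaction of a diene with a heterodienophile. The transition state has the exo shape.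

How high is the climb to this saddle point? Is the answer one number, or does it depend on the kind of energy quoted? The setting, unless another is named: electronic energy, ωB97M-V/def2-TZVP//B3LYP-D3(BJ)/def2-SVP, the gas phase, with a barrier measured from the separated molecules. In this setting the step has a 24.5 kcal/mol barrier above the separated molecules, in electronic energy at ωB97M-V/def2-TZVP//B3LYP-D3(BJ)/def2-SVP in the gas phase.

Zero-point energy is the vibrational energy that a molecule retains even in its lowest quantum state. With this term included, the step has a 26.1 kcal/mol barrier above the separated molecules, in electronic energy with zero-point energy at ωB97M-V/def2-TZVP//B3LYP-D3(BJ)/def2-SVP in the gas phase. The barrier, counted from the separated molecules, rises by 1.6 kcal/mol when electronic energy with zero-point energy takes the place of electronic energy at B3LYP-D3(BJ)/def2-SVP in the gas phase. Enthalpy is the next kind, and for it the step has a 25.3 kcal/mol barrier above the separated molecules, in enthalpy at ωB97M-V/def2-TZVP//B3LYP-D3(BJ)/def2-SVP in the gas phase. The barrier, counted from the separated molecules, moves by 0.8 kcal/mol when enthalpy takes the place of electronic energy at B3LYP-D3(BJ)/def2-SVP in the gas phase: the two values count as about the same. Harmonic free energy comes next, and the calculation places a 39.1 kcal/mol barrier above the separated molecules, in free energy (harmonic, 1 atm) at ωB97M-V/def2-TZVP//B3LYP-D3(BJ)/def2-SVP in the gas phase on the step. The barrier, counted from the separated molecules, rises by 14.6 kcal/mol when free energy (harmonic, 1 atm) takes the place of electronic energy at B3LYP-D3(BJ)/def2-SVP in the gas phase. The treatment of the low modes is a further choice, and with it the step has a 40.6 kcal/mol barrier above the separated molecules, in free energy (low modes after Grimme, 1 atm) at ωB97M-V/def2-TZVP//B3LYP-D3(BJ)/def2-SVP in the gas phase. The standard state is the final choice. In the harmonic treatment, a change of standard state gives a 37.2 kcal/mol barrier above the separated molecules, in free energy (harmonic, 1 M) at ωB97M-V/def2-TZVP//B3LYP-D3(BJ)/def2-SVP in the gas phase. With the low modes treated as before, the same change gives a 38.7 kcal/mol barrier above the separated molecules, in free energy (low modes after Grimme, 1 M) at ωB97M-V/def2-TZVP//B3LYP-D3(BJ)/def2-SVP in the gas phase.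

The step ends with a -22.5 kcal/mol reaction energy between the minima at the two ends of the path, in electronic energy at B3LYP-D3(BJ)/def2-SVP in the gas phase. It also has a -25.6 kcal/mol reaction energy between the minima at the two ends of the path, in electronic energy at ωB97M-V/def2-TZVP//B3LYP-D3(BJ)/def2-SVP in the gas phase.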